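The forecaster had the drawn structures, the list of bonds that change, and the question; it had no geometry and no energy. The starting ester is `CCCOC=O`, and the labelled reaction is `CC[CH2:1][O:2][CH:9]=[O:8]>>[O+:8]#[C-:9].CC[CH:1]=[O:2].[H][H]`. Three fragments come out of one molecule: `CC[CH:1]=[O:2]`, `[C-:9]#[O+:8]` and `[H][H]`. Reading the drawing, C9 carries H9 and C1 carries H1, and O2 links the two carbons. C9-H9 breaks, C1-H1 breaks and O2-C9 breaks, while H1-H9 forms. The reacting atoms C1, O2, C9, H9 and H1 make a ring of five.

From the structures the forecaster reasoned that both hydrogens would leave carbon as partners of the same kind. It reasoned that no acid-base pairing could therefore ease the cost. The forecaster judged the formyl hydrogen to be tightly held, and it thought the hydrogen on C1 an ordinary one that the neighbouring oxygen would weaken only slightly. The ethyl group on C1 was expected to give the growing carbonyl a small amount of help. On this reasoning the forecaster expected one of the costliest kinds of elimination. The forecaster also reasoned that the bonds given up should outweigh the bonds gained, so that the reaction would run uphill. It concluded that the transition state should therefore look like the products. For the geometry it expected C9-H9 to be stretched well beyond an ordinary bond, and it expected H1-H9 to be close to a finished bond.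

Now to what the calculation finds, geometry before energy. The saddle point shows lengths of 0.92 Å for H1-H9 and 1.56 Å for C9-H9 and 1.57 Å for C1-H1 and 1.87 Å for O2-C9 at the transition state. For reference, the calculation gives C9-H9 at 1.12 Å at the reactant end of the path and C1-H1 at 1.11 Å. The finished hydrogen molecule has H1-H9 at 0.76 Å at the product end of the path. On the two bonds from carbon to hydrogen, C9-H9 at the transition state, 1.56 Å, and C1-H1, 1.57 Å, are about the same.

Lengths say only so much about how much bonding remains, and for that a definition is needed: by bond order is meant the Wiberg bond order in the IAO basis, by charge the IAO charge, at B3LYP-D3(BJ)/def2-SVP. On that measure the bond order of C9-H9 at the transition state, 0.33, and that of C1-H1, 0.34, are about the same. The calculation also gives a bond order of 0.43 for O2-C9 at the transition state and a bond order of 0.53 for H1-H9. As for the three bonds being given up, C9-H9, C1-H1 and O2-C9 are about equally far along at the transition state. The new bond can be put on the same scale: H1-H9 has covered 53% of the way to its product bond order at the transition state. Over the whole set, on average the four forming and breaking bonds stand at 60% of their change in bond order. The calculation gives a synchronicity of 0.96 at the transition state, and the path has a single stage.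

The hydrogens were the heart of the forecaster's argument, and their charges can be looked at directly. In the ester the calculation gives H9 with a charge of 0.07 e at the reactant end of the path and H1 with a charge of 0.11 e. At the saddle point it gives H9 with a charge of 0.10 e at the transition state and H1 with a charge of -0.05 e. These charges are opposite in sign, so on this measure the guess that both hydrogens would leave as partners of the same kind does not hold.

That leaves the cost. A word on conventions: what follows is electronic energy at ωB97M-V/def2-TZVP on geometries from B3LYP-D3(BJ)/def2-SVP in the gas phase wherever nothing else is named, with each barrier counted from the minimum at the reactant end of the path. The calculation gives a 71.9 kcal/mol barrier in electronic energy above the minimum at the reactant end of the path at ωB97M-V/def2-TZVP//B3LYP-D3(BJ)/def2-SVP in the gas phase. Other functionals can be tried on the same structure: on this one geometry the barrier in electronic energy above the minimum at the reactant end of the path in the gas phase comes to 69.9 kcal/mol at B3LYP-D3(BJ)/def2-SVP, 73.8 kcal/mol at M06-2X/def2-TZVP and 71.9 kcal/mol at ωB97M-V/def2-TZVP. From end to end the calculation gives a reaction energy of 32.0 kcal/mol in electronic energy between the minima at the two ends of the path at ωB97M-V/def2-TZVP//B3LYP-D3(BJ)/def2-SVP in the gas phase.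

The guesses can now be taken one at a time. On the height of the climb, the blind forecast of 76.0 kcal/mol for the barrier in electronic energy above the minimum at the reactant end of the path at ωB97M-V/def2-TZVP//B3LYP-D3(BJ)/def2-SVP in the gas phase came out 4.1 kcal/mol too high. On the new bond between the hydrogens, the blind forecast of 1.05 Å for H1-H9 at the transition state came out 0.13 Å too long, which counts as a hit. On the formyl bond to hydrogen, the forecast of 1.45 Å for C9-H9 came out 0.11 Å too short, which counts as a hit. On where the saddle point lies, the blind forecast that the transition state would be late holds: the saddle point is late.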